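Read from the drawing, `O=[C:2]1[CH2:5]/[C:7](=C\OC(F)(F)F)[O:1]1>>O=[C:2]=[O:1].FC(F)(F)OC=[C:7]=[CH2:5]` has three labelled carbons at its reacting bonds: C2 is a carbonyl carbon, C5 a methylene carbon and C7 an alkene carbon. As drawn, from left to right, this step is a loss of carbon dioxide from a 4-alkylidene beta-lactone to an allene. The reactant, `O=[C:2]1[CH2:5]/[C:7](=C\OC(F)(F)F)[O:1]1`, contains a four-membered lactone ring. Within this ring, C2 is bonded to the ring oxygen O1 and to C5, and C7 is bonded to both C5 and O1. Outside the ring, C7 carries a double bond to an unlabelled methine carbon, and that carbon bears the trifluoromethoxy group through its oxygen. The product side has two molecules. One is carbon dioxide, `O=[C:2]=[O:1]`, whose carbon is C2 and one of whose oxygens is O1. The other is the allene `[CH2:5]=[C:7]=COC(F)(F)F`, in which C7 is the central carbon, C5 is the methylene end, and the methine carbon bearing the trifluoromethoxy group is the opposite end. Two ring bonds break, C5-C2 and O1-C7, and the two fragments of the ring part from each other. No pair of atoms that is unbonded in the reactant is bonded on the product side. C5-C7 rises to a double bond in the allene, and C2-O1 rises to a double bond in carbon dioxide. Throughout this class one molecule becomes two; the level is B3LYP-D3(BJ)/def2-SVP in the gas phase, for geometries and harmonic frequencies too; each reaction energy is the difference between the separate, relaxed molecules of the two sides: what the product side has, less what the reactant side has; free energies are for ideal gases at 298.15 K, each species at 1 atm. For this step the calculation gives a reaction energy of 0.6 kcal/mol in electronic energy and of -13.2 kcal/mol in free energy: its correction is -13.8 kcal/mol. -11.8 kcal/mol is the entropy term by itself: splitting one molecule into two trades vibration for translation and rotation; the rest of the correction, -2.0 kcal/mol, is zero-point energy and thermal enthalpy. For the 8,144 computed steps of whatever class in which one molecule becomes two, the largest with 24 non-hydrogen atoms, the correction has a median of -15.1 kcal/mol, and four in five lie between -17.1 kcal/mol and -13.3 kcal/mol; a step of an unknown class can go by this: take 15.1 kcal/mol off its electronic reaction energy, give or take 2.0 kcal/mol. That margin comes from the steps counted, most of which lose a small molecule, and does not hold for every class: many steps that split a molecule take off about 18 kcal/mol. In this one class 60 steps are counted: median correction -14.1 kcal/mol, four fifths of them between -14.3 kcal/mol and -13.6 kcal/mol; this step's own correction lies inside that range. To estimate the reaction energy in free energy of a further step of this class, take 14.1 kcal/mol off its electronic reaction energy and allow 0.5 kcal/mol (how far that range reaches from its median); the margins told here describe the correction's spread, not the reaction energy's accuracy. Worked on this step, the rule by the count of molecules gives -14.5 kcal/mol; computed: -13.2 kcal/mol; 1.3 kcal/mol apart, inside the count's margin of 2.0 kcal/mol. With the class's median instead, 0.6 kcal/mol less 14.1 kcal/mol makes -13.5 kcal/mol, 0.3 kcal/mol away from the computed -13.2 kcal/mol, inside the class's margin of 0.5 kcal/mol; the nearer estimate is the class's.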